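The case brings together two small acids, `CC(=O)O` and `NC(=O)O`. In the labelled form `C[C:9](O)=[O:3]`, the carbonyl carbon C9 bears a methyl group, a hydroxyl group and the doubly bonded oxygen O3. In `N[C:1](=O)[OH:8]`, the carbon C1 bears an amino group, a carbonyl oxygen and the hydroxyl oxygen O8. The product `C[C:9](O)([O:3][C:1](N)=O)[OH:8]` has C9 with four single bonds: to methyl, to its original hydroxyl group, to O8 and to O3, which now links C9 to C1.

Reading the two sides against each other gives the changes. C9-O8 forms and O3-C1 forms, while C1-O8 breaks; C9-O3 drops to a single bond. The hydroxyl group on O8 thus moves as a unit from C1 to C9, and O3 takes its place on C1. At the saddle point the reacting atoms C9, O3, C1 and O8 form a ring of four atoms. The saddle point and the minima on both sides were optimised at B3LYP-D3(BJ)/def2-SVP in the gas phase; every other level enters as a single point on those geometries.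

Two questions remain open. How high is the barrier of this exchange, and by how much does the number move when the level is changed?

A convention comes before any energy: unless something else is named, an energy here is an electronic energy at B3LYP-D3(BJ)/def2-SVP in the gas phase, and a barrier is counted from the separated molecules. The shifts are taken up ahead of the barriers. For the dispersion term the calculation gives a plain result: at B3LYP-D3(BJ)/def2-SVP, in electronic energy, the D3(BJ) dispersion term lowers the barrier, counted from the separated molecules, by 4.3 kcal/mol. For the remaining level, going from B3LYP-D3(BJ)/def2-SVP to ωB97M-V/def2-TZVP//B3LYP-D3(BJ)/def2-SVP, in electronic energy in the gas phase, raises the barrier, counted from the separated molecules, by 2.2 kcal/mol. As for the barriers themselves, the calculation gives that, with the saddle point and the minima on both sides kept as optimised at B3LYP-D3(BJ)/def2-SVP, the barrier in electronic energy above the separated molecules in the gas phase comes to 49.3 kcal/mol at B3LYP-D3(BJ)/def2-SVP, 53.7 kcal/mol at B3LYP/def2-SVP and 51.5 kcal/mol at ωB97M-V/def2-TZVP.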